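How high is the barrier for `FC(F)(F)[C:9](=[O:2])[CH2:6][SiH3:1]>>FC(F)(F)[C:9]([O:2][SiH3:1])=[CH2:6]`, and what does its transition state look like?

Let us take that slowly. Looking only at the structures, the forecaster pictured silicon bridging C6 and O2 in one concerted motion.

The step drawn here, read from left to right, is a 1,3-shift of a silyl group from carbon to oxygen.

Read the drawing once with me. In the reactant `[O:2]=[C:9]([CH2:6][SiH3:1])C(F)(F)F`, C9 carries the trifluoromethyl group and a double bond to O2, and C6 is a methylene carbon linking C9 to Si1. In the product `[CH2:6]=[C:9]([O:2][SiH3:1])C(F)(F)F`, Si1 sits on O2 and a methylene end is double-bonded to C9. Si1-C6 breaks and Si1-O2 forms. C9-O2 drops to a single bond and C6-C9 rises to a double bond.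

The forecaster reasoned that silicon would expand its coordination readily. It expected the lone pair on O2 to attack silicon from the side and Si1-C6 to loosen meanwhile. The forecaster pictured a distorted five-coordinate silicon with both partial bonds long.

The barrier came next in its reasoning. The forecaster reasoned that the trifluoromethyl group on C9 would make O2 a weaker donor toward silicon and would raise the barrier. It also thought that the same group would stabilize negative character on the carbon end. The strong silicon-oxygen bond should supply a large driving force. The forecaster judged that these effects would net out to one figure for the barrier.

For the geometry, the forecaster expected Si1-C6 to be stretched at the transition state. The angle of approach of O2 was thought to keep Si1-O2 long. The forecaster argued that bond breaking and bond making would both be advanced and that the ring geometry would force them to be synchronous. It concluded that the transition state would be central despite the exergonic character of the step.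

Now to the calculation, and we start with the height of the climb. Unless the sentence names something else, read every energy as free energy (low modes after Grimme, 1 atm) at M06-2X/def2-TZVP on geometries from B3LYP-D3(BJ)/def2-SVP in the gas phase and every barrier as measured from the minimum at the reactant end of the path. Take the medium next: going from the gas phase to the SMD (solvation model based on density) continuum model of acetonitrile at B3LYP-D3(BJ)/def2-SVP, in electronic energy, moves the barrier, counted from the reactant at its lowest located minimum, by 0.9 kcal/mol: the two values count as about the same. For the other solvent, going from the gas phase to the SMD (solvation model based on density) continuum model of toluene at B3LYP-D3(BJ)/def2-SVP, in electronic energy, moves the barrier, counted from the reactant at its lowest located minimum, by 0.9 kcal/mol: the two values count as about the same. Now the climb itself: one set of structures, the saddle point and the minima on both sides as optimised at B3LYP-D3(BJ)/def2-SVP, gives a barrier in free energy (low modes after Grimme, 1 atm) above the minimum at the reactant end of the path in the gas phase of 35.3 kcal/mol at B3LYP-D3(BJ)/def2-SVP, 34.1 kcal/mol at B3LYP/6-31G(d), 35.7 kcal/mol at M06-2X/6-311+G(d,p), 37.2 kcal/mol at ωB97X-D/6-311+G(d,p) and 31.8 kcal/mol at M06-2X/def2-TZVP. The blind forecast of 27.0 kcal/mol for the barrier in free energy (low modes after Grimme, 1 atm) above the minimum at the reactant end of the path at M06-2X/def2-TZVP//B3LYP-D3(BJ)/def2-SVP in the gas phase was 4.8 kcal/mol too low. Over the whole step, the calculation gives a -14.4 kcal/mol reaction energy at M06-2X/def2-TZVP//B3LYP-D3(BJ)/def2-SVP in the gas phase, in free energy (low modes after Grimme, 1 atm), between the minima at the two ends of the path.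

Let us look at the breaking bond. The reactant has Si1-C6 measuring 1.90 Å at the reactant end of the path. The optimised saddle point has Si1-C6 measuring 2.27 Å at the transition state. The forecast of 2.25 Å for Si1-C6 was 0.02 Å too short, which counts as a hit.

Now the forming bond, starting from the far end of the path, where the product has Si1-O2 measuring 1.69 Å at the product end of the path. Back at the saddle point, the structure has Si1-O2 measuring 1.98 Å at the transition state. The forecast of 2.05 Å for Si1-O2 was 0.07 Å too long, which counts as a hit.

Lengths are one measure, and electron counts are another. For these, the bond orders are of Wiberg's kind, in the IAO basis and the charges are IAO charges, at B3LYP-D3(BJ)/def2-SVP. The transition state carries an Si1-O2 bond order of 0.41 at the transition state and an Si1-C6 bond order of 0.39. The two bonds between C9 and its neighbours appear there as well, with a C6-C9 bond order of 1.40 and a C9-O2 bond order of 1.41.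

Charges can be followed along the same path. Silicon has 0.64 e on Si1 at the reactant end of the path and 0.76 e on Si1 at the transition state. The oxygen atom has -0.35 e on O2 at the reactant end of the path and -0.47 e on O2 at the transition state. The carbon that silicon leaves has -0.58 e on C6 at the reactant end of the path and -0.51 e on C6 at the transition state.

The motion across the saddle point has its own character, and the calculation finds a single imaginary frequency of 518i cm-1. Within that motion, Si1-O2 makes up 37% of the stretching of the two forming and breaking bonds in the imaginary mode, and Si1-C6 makes up 63% of the stretching of the two forming and breaking bonds in the imaginary mode. The path runs in one stage.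

That leaves your second question, how far the bonds have come. Si1-O2 has covered 52% of the way to its product bond order at the transition state, and Si1-C6 has covered 56% of the way to its product bond order. On average the two forming and breaking bonds stand at 54% of their change in bond order. The structure has a synchronicity of 0.96 at the transition state. At the transition state, Si1-C6 and Si1-O2 are about equally far along. The blind forecast that the transition state would be central holds: this is a central transition state.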